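How far off was a forecast of this step that was made from the structures alone?

Let us begin with what the forecaster could see, and what it could not. It saw the two structures, the bonds that change, the level, the medium and what was asked. It saw no number of the calculation. So put yourself in its place and read the same drawing: `CC[C:6]#[N+:5][CH2-:9].CC[C:7](C=O)=[CH2:2]>>CC[C:6]1=[N:5][CH2:9][CH2:2][C@:7]1(C=O)CC`.

The step drawn here, read from left to right, is a 1,3-dipolar cycloaddition of a nitrile ylide to an alkene.

Partner A is `[CH2-:9][N+:5]#[C:6]CC`, which bears N5, C6 and C9, and partner B is `[CH2:2]=[C:7](C=O)CC`, which bears C2 and C7. Look at partner A first. C9 is a methylene end with a formal negative charge, and it is bound to N5, which carries a formal positive charge and a triple bond to C6. C6 carries an ethyl group. In partner B, C7 carries an ethyl group and the aldehyde group, and a double bond joins it to the methylene end C2. Two bonds form in this step: C6-C7 and C9-C2. The product as drawn holds a five-membered ring.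

From these structures the forecaster reasoned that partner A would be a strongly nucleophilic dipole and that partner B would be a good acceptor. It expected the largest orbital coefficients on C9 and C2, so C9-C2 should run ahead at the saddle point. The forecaster expected C6-C7 to stay much longer because C7 would become quaternary and the overlap there should be weaker. The forecaster judged the ring closure to be very exothermic, so the transition state should come early on the path. The forecaster argued that the match of a high-lying dipole orbital with a low-lying alkene orbital would help the barrier; it expected the ethyl group on C7 to add some cost. The forecaster concluded with a figure for each forming bond and one for the barrier.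

Now to the calculation, one question at a time. The saddle point it locates has a single imaginary frequency of 214i cm-1. Where does the stretching go in that mode? C9-C2 makes up 88% of the stretching of the two forming bonds in the imaginary mode, and C6-C7 makes up 12% of the stretching of the two forming bonds in the imaginary mode.

Start with the bond between the two methylene ends. The optimised structure has a C9-C2 distance of 2.48 Å at the transition state. The forecast of 2.22 Å for C9-C2 was 0.26 Å too short. Then take the new bond on C7, which shows a C6-C7 distance of 2.58 Å. The forecast of 2.80 Å for C6-C7 was 0.22 Å too long. How far do these atoms still have to travel? The finished ring has a C9-C2 distance of 1.54 Å at the product end of the path and a C6-C7 distance of 1.56 Å.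

Now the energies, and a convention for them: here the level is ωB97M-V/def2-TZVP//B3LYP-D3(BJ)/def2-SVP in the gas phase, energies are told in electronic energy and a barrier is measured from the separated molecules, save where something else is named. Across the whole step the calculation arrives at a reaction energy of -74.4 kcal/mol in electronic energy between the separate, relaxed molecules of the two sides at ωB97M-V/def2-TZVP//B3LYP-D3(BJ)/def2-SVP in the gas phase. To reach the saddle point, each partner has to leave its relaxed shape, and that has a price. The electronic distortion energy of partner A at B3LYP-D3(BJ)/def2-SVP in the gas phase, 10.7 kcal/mol, is larger than that of partner B, 2.4 kcal/mol. Against that price stands an electronic interaction energy of -17.5 kcal/mol between the two distorted partners at the transition state at B3LYP-D3(BJ)/def2-SVP in the gas phase. One way to state the climb is a 4.1 kcal/mol barrier in electronic energy above the complex of the two partners at ωB97M-V/def2-TZVP//B3LYP-D3(BJ)/def2-SVP in the gas phase. The other way to state it is a -0.7 kcal/mol barrier in electronic energy above the separated molecules at ωB97M-V/def2-TZVP//B3LYP-D3(BJ)/def2-SVP in the gas phase. The blind forecast of 8.0 kcal/mol for the barrier in electronic energy above the separated molecules at ωB97M-V/def2-TZVP//B3LYP-D3(BJ)/def2-SVP in the gas phase was 8.7 kcal/mol too high.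

The separated molecules first bind to a complex that lies 4.8 kcal/mol below them; the saddle point lies above that complex and below the separated molecules: hence the minus sign.

With the energies settled, turn to the electrons. The frontier orbitals of the one molecule are the HOMO of partner A at -5.3 eV at B3LYP-D3(BJ)/def2-SVP and the LUMO of partner A at -0.1 eV at B3LYP-D3(BJ)/def2-SVP. Those of the other are the HOMO of partner B at -7.1 eV at B3LYP-D3(BJ)/def2-SVP and the LUMO of partner B at -1.8 eV at B3LYP-D3(BJ)/def2-SVP. Pair them across the two molecules and compare: the gap from the HOMO of partner A to the LUMO of partner B at B3LYP-D3(BJ)/def2-SVP, 3.5 eV, is smaller than the gap from the HOMO of partner B to the LUMO of partner A at B3LYP-D3(BJ)/def2-SVP, 7.0 eV.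

A word on the bookkeeping from here on: bond orders are Wiberg bond orders in the IAO basis and charges are IAO charges, at B3LYP-D3(BJ)/def2-SVP. Which way has charge travelled at the saddle point? Partner A has given up 0.22 e of charge at the transition state, and partner B has taken up 0.22 e of charge at the transition state.

That leaves the look of the transition state, so let us ask how far the bonds have come. The new bonds stand at C9-C2 with a bond order of 0.25 at the transition state and C6-C7 with a bond order of 0.11. Of the bonds already there, the same structure shows C7-C2 with a bond order of 1.62 and C9-N5 with a bond order of 1.40. Measured along the whole journey, C9-C2 has made 24% of its change in bond order, and C6-C7 has made 12% of its change in bond order. The two forming bonds have made 18% of their change in bond order on average, with a synchronicity of 0.65 at the transition state. The blind forecast that the transition state would be early holds: this is an early transition state.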